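Notes to self, start with the drawing: `C[N+:7](=[CH2:6])[CH2-:5].c1cc([C:3]#[CH:9])co1>>C[N:7]1[CH2:6][CH:9]=[C:3](c2ccoc2)[CH2:5]1`. On the left, N7 carries a methyl group and the formal positive charge, and its two neighbours are the methylene ends C5 and C6, with the formal negative charge on C5. In the other reactant, C9 is the terminal alkyne carbon with its hydrogen, and C3 carries the furan ring. Partner A is `[CH2:6]=[N+:7]([CH2-:5])C`, which bears C5, C6 and N7, and partner B is `[CH:9]#[C:3]c1ccoc1`, which bears C3 and C9. The step drawn here, read from left to right, is a 1,3-dipolar cycloaddition of an azomethine ylide to an alkyne.

Two bonds have to form, C6-C9 and C5-C3, and they close a five-membered ring through N7. C6-N7 drops to a single bond, and C9-C3 ends up as a double bond.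

Now the forecaster's reading of these structures. The forecaster assumed that C5 and C6 would be electronically equivalent and that the alkyne would set the difference between the two new bonds. It reasoned that unsubstituted C9 should carry the larger orbital coefficient and that the furan ring on C3 should hinder approach there. C6-C9 was expected to be shorter and further along at the transition state than C5-C3. The forecaster reasoned that the lone methyl group on N7 should keep the occupied frontier orbital of partner A high and that partner A would donate into the empty orbital of the alkyne. It judged such a dipole to be very reactive and expected a barrier to match.

On to the saddle point. The optimised structure has lengths of 2.48 Å for C6-C9 and 2.61 Å for C5-C3 at the transition state. The forecast of 2.20 Å for C6-C9 is 0.28 Å shorter than the calculated value. For the other new bond, the forecast of 2.45 Å for C5-C3 is 0.16 Å shorter than the calculated value.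

How far has the bonding come? By bond order is meant the Wiberg bond order in the IAO basis, by charge the IAO charge, at B3LYP-D3(BJ)/def2-SVP. The same structure has C6-C9 with a bond order of 0.21 at the transition state and C5-C3 with a bond order of 0.16. The existing skeleton has C6-N7 with a bond order of 1.34, N7-C5 with a bond order of 1.38 and C9-C3 with a bond order of 2.61. The two forming bonds have made 18% of their change in bond order on average. The path has a single stage, and this is an early transition state. On the relative progress of the two, the blind forecast that C6-C9 would be further along than C5-C3 at the transition state has the numbers leaning in its favour: they put C6-C9 ahead, though not by enough on every measure for a firm call.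

Where does charge go on the way there? Partner A has given up 0.15 e of charge at the transition state, and partner B has taken up 0.15 e of charge at the transition state.

Now the energies. The level is ωB97M-V/def2-TZVP//B3LYP-D3(BJ)/def2-SVP in the gas phase, the energies are given in electronic energy and a barrier is counted from the separated molecules, unless something else is named. What does it cost to bend each partner into shape? The electronic distortion energy of partner A at B3LYP-D3(BJ)/def2-SVP in the gas phase, 3.6 kcal/mol, is smaller than that of partner B, 5.4 kcal/mol. Against that cost stands an electronic interaction energy of -11.3 kcal/mol between the two distorted partners at the transition state at B3LYP-D3(BJ)/def2-SVP in the gas phase.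

How high is the climb? The calculation gives a barrier of 0.4 kcal/mol at ωB97M-V/def2-TZVP//B3LYP-D3(BJ)/def2-SVP in the gas phase, in electronic energy, above the separated molecules. Next comes a barrier of 4.1 kcal/mol at ωB97M-V/def2-TZVP//B3LYP-D3(BJ)/def2-SVP in the gas phase, in electronic energy, above the complex of the two partners. The blind forecast of 8.0 kcal/mol for the barrier in electronic energy above the separated molecules at ωB97M-V/def2-TZVP//B3LYP-D3(BJ)/def2-SVP in the gas phase lies 7.6 kcal/mol over the calculated value.

Where does the step end? The new ring has a C6-C9 distance of 1.50 Å at the product end of the path and a C5-C3 distance of 1.51 Å. The energy balance of the whole step is a reaction energy of -88.2 kcal/mol at ωB97M-V/def2-TZVP//B3LYP-D3(BJ)/def2-SVP in the gas phase, in electronic energy, between the separate, relaxed molecules of the two sides.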